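`CC[C:10]#[N+:9][CH-:5][C:8]1=[C:4]([CH3:7])CCCC1>>CC/[CH:10]=[N:9]/[CH:5]=[C:8]1/CCCC[C:4]1=[CH2:7]`

`c1coc([C:10]#[N+:9][CH-:5][C:8]2=[C:4]([CH3:7])CCCC2)c1>>c1coc(/[CH:10]=[N:9]/[CH:5]=[C:8]2/CCCC[C:4]2=[CH2:7])c1`

The two reactions shown share their class: either one, taken from left to right as drawn, is a [1,6] shift of hydrogen from a methyl group, cis to the dipole on the far carbon of the vinyl group, to the nitrile carbon of a C-vinyl nitrile ylide, giving a 2-azatriene.

Both reactions are built on the same six-membered carbon ring, and the same named atoms change their bonds in each. On the left-hand side of both the ethyl member and the 2-furyl member, the ring holds a double bond between C4 and C8. C4 carries the methyl carbon C7, and C8 carries C5, the carbon with the formal negative charge. C5 is bonded to N9, which has the formal positive charge and a triple bond to the nitrile carbon C10. Read along the chain, the atoms run C7, C4, C8, C5, N9, C10.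

On the right-hand side of each stands a neutral molecule with a methylene end at C7. H7 sits on C7 on the left-hand side and on C10 on the right-hand side: H7-C10 is the new bond, and H7-C7 is lost. C7-C4 rises to a double bond, C8-C5 rises to a double bond, and C4-C8 drops to a single bond. The triple bond between carbon and nitrogen is drawn as a double bond on the right-hand side.

The one group that is changed is the group on C10: an ethyl group in the ethyl member, and a 2-furyl group in the 2-furyl member, bonded through the ring carbon next to oxygen. On both sides that group sits directly on C10, an atom whose bonds change. On the right-hand side, C10 carries this group and the former H7.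

Lower means more negative or less positive, and a lower member is named only where the two differ by more than 1.0 kcal/mol; the four reaction energies are electronic energies, computed for the gas phase; at neither level is a structure relaxed again: reactants and products stand as optimised at B3LYP-D3(BJ)/def2-SVP; both reaction energies are defined alike: the difference between the reactant and the product, each at its lowest located minimum, with the left-hand side subtracted.

The ethyl member has a reaction energy of -20.6 kcal/mol at B3LYP-D3(BJ)/def2-SVP, the 2-furyl member one of -20.4 kcal/mol: too close to call, the difference being 0.2 kcal/mol.

For the reaction energy at ωB97M-V/def2-TZVP the calculation returns -25.3 kcal/mol for the ethyl member and -24.0 kcal/mol for the 2-furyl member; the ethyl member's reaction energy is the lower of the two, by 1.3 kcal/mol.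

The 2-furyl member's reaction energy less the ethyl member's equals the energy of an exchange on paper, in which the 2-furyl member's reaction runs forwards and the ethyl member's backwards.

Between B3LYP-D3(BJ)/def2-SVP and ωB97M-V/def2-TZVP the shifts in reaction energy are -4.7 kcal/mol for the ethyl member, -3.6 kcal/mol for the 2-furyl member: the difference goes from +0.2 kcal/mol to +1.3 kcal/mol, a change of 1.1 kcal/mol.

For 123 counted pairs from 113 reactions of the class, the median sizes are 3.7 kcal/mol for the shift of a reaction energy and 0.7 kcal/mol for the change of a difference; in eight pairs out of ten the change stays at 1.2 kcal/mol or less; for the 88 pairs that can be ranked at B3LYP-D3(BJ)/def2-SVP, the ranking at ωB97M-V/def2-TZVP is the same in 69, reversed in none and too close to call in 19; this pair is one of the pairs counted for the class.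

In the case of one more pair from this class, carry the difference at B3LYP-D3(BJ)/def2-SVP over unchanged; eight times out of ten the difference at ωB97M-V/def2-TZVP lies within 1.2 kcal/mol of that; the lower member stays the lower in 69 of 88 pairs that can be ranked; one reaction energy alone shifts by 3.7 kcal/mol in the median, at least double the 0.7 kcal/mol of a difference; the 1.2 kcal/mol reflects how the differences scatter, not how accurate either level is.

Held against that rule, this pair's difference changes by 1.1 kcal/mol, within the rule's 1.2 kcal/mol; the call is too close at B3LYP-D3(BJ)/def2-SVP; at ωB97M-V/def2-TZVP the lower reaction energy belongs to the ethyl member.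

How often such an estimate holds was counted on some computed cases of the class; for further cases it may hold less often.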